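The forecaster could see the two structures, the bonds that change, the level and the medium, and could see no number from the calculation. The step as drawn is `CC/[N:6]=[C:9](\C)[N:3](CC(=O)OC)[C:8](C)=O>>CC[N:6](/[C:9](C)=[N:3]/CC(=O)OC)[C:8](C)=O`. As drawn, from left to right, this step is a 1,3-shift of an acyl group between the two nitrogens of an amidine.

Reading the left side, N3 carries three groups: the acetyl group through C8, the methylene that leads to the methyl ester, and the amidine carbon C9. C9 bears a methyl group and is double-bonded to N6, and N6 carries the ethyl group. On the right side the acetyl group stands on N6, and the double bond has moved to the other side of C9. So C8-N6 forms and C8-N3 breaks, N3-C9 rises to a double bond, and C9-N6 drops to a single bond. The ester side chain, the ethyl group and the methyl on C9 stay where they are.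

From this drawing alone, the forecaster pictured N6 attacking C8 with its lone pair as N3 departed in one move. It reasoned that the carbonyl oxygen would absorb charge as C8 became tetrahedral-like, and that this would keep the shift from being prohibitive. The forecaster argued that the lone pair on N6 would be poorly aligned with the carbonyl, and that both partial bonds would have to be long at once. It also reasoned that the ester-bearing methylene would make N3 a slightly better leaving group, and that the ethyl group would make N6 a slightly better nucleophile. With both groups pushing toward the product, the transition state should sit near the middle of the path. The two partial bonds should be close in length. The forecaster expected C8-N3 to be marginally the shorter of the two because the leaving group should still be a fairly good amide nitrogen. The forecaster concluded that nothing on these groups would bring the barrier down much.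

Now to the geometry, starting with the bond that has to break. The calculation opens with a C8-N3 distance of 1.40 Å at the reactant end of the path. The optimised saddle structure then has a C8-N3 distance of 1.69 Å at the transition state. The forecast of 1.93 Å for C8-N3 is 0.24 Å longer than the calculated value.

What about the new bond on the other nitrogen? The same structure carries a C8-N6 distance of 1.75 Å. The forecast of 1.97 Å for C8-N6 is 0.22 Å longer than the calculated value. The acetyl group comes to rest with a C8-N6 distance of 1.41 Å at the product end of the path. Setting the two partial bonds side by side, C8-N6 at the transition state, 1.75 Å, is longer than C8-N3, 1.69 Å.

How much does the move cost, and what does it pay back? Unless something else is named, an energy here is an electronic energy at ωB97M-V/def2-TZVP on geometries from B3LYP-D3(BJ)/def2-SVP in the gas phase, and a barrier is counted from the minimum at the reactant end of the path. The balance between the two ends is a reaction energy in electronic energy between the minima at the two ends of the path at ωB97M-V/def2-TZVP//B3LYP-D3(BJ)/def2-SVP in the gas phase that comes to -0.5 kcal/mol. For the climb itself the calculation gives a 29.7 kcal/mol barrier in electronic energy above the minimum at the reactant end of the path at ωB97M-V/def2-TZVP//B3LYP-D3(BJ)/def2-SVP in the gas phase. The blind forecast of 31.0 kcal/mol for the barrier in electronic energy above the minimum at the reactant end of the path at ωB97M-V/def2-TZVP//B3LYP-D3(BJ)/def2-SVP in the gas phase lies 1.3 kcal/mol over the calculated value and counts as a hit.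

One question remains, and it concerns the look of the transition state. By bond order is meant the Wiberg bond order in the IAO basis, by charge the IAO charge, at B3LYP-D3(BJ)/def2-SVP. Charges come next, and the calculation sets N6 with a charge of -0.32 e at the reactant end of the path beside N6 with a charge of -0.23 e at the transition state. The second pair is N3 with a charge of -0.17 e at the reactant end of the path and N3 with a charge of -0.25 e at the transition state. The third pair is C8 with a charge of 0.44 e at the reactant end of the path and C8 with a charge of 0.45 e at the transition state.

The bonds to the acetyl carbon appear as C8-N6 with a bond order of 0.55 and C8-N3 with a bond order of 0.62. Inside the amidine the calculation has N3-C9 with a bond order of 1.35 and C9-N6 with a bond order of 1.48. How far has each acetyl bond come? C8-N6 has covered 49% of the way to its product bond order, and C8-N3 has covered 45% of the way to its product bond order. The two forming and breaking bonds have made 47% of their change in bond order on average. The step runs with a synchronicity of 0.96 at the transition state. C8-N6 and C8-N3 are about equally far along at the transition state. The blind forecast that the transition state would be central holds: the transition state is central.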